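`CS[C:3](=[S:5])[O:7][c:6]1ccccc1OC(C)C`

Study notes on one step. Start with what sits at the reacting atoms. C3 is the central carbon of a dithiocarbonate: it carries a methylthio group, a double bond to S5 and a single bond to O7. O7 is the link from C3 to C6, and C6 is a carbon of a benzene ring. One ring neighbour of C6 carries an isopropoxy group, the other carries a hydrogen. S5 is terminal, bonded to C3 alone. All atoms are neutral as drawn. The reaction as drawn: `CS[C:3](=[S:5])[O:7][c:6]1ccccc1OC(C)C>>CS[C:3]([S:5][c:6]1ccccc1OC(C)C)=[O:7]`. The step drawn here, read from left to right, is a 1,3 shift of an aryl group from oxygen to sulfur in O-aryl thiono compounds. Both sides have the same molecular formula, and one molecule is involved throughout. Now the bonds, label by label. At the ring carbon, C6-S5 forms and C6-O7 breaks. At the central carbon, O7-C3 rises to a double bond and C3-S5 drops to a single bond. The thiocarbonyl group of the reactant has become a carbonyl group in the product: O7 is now terminal, bonded to C3 alone, while S5 now bridges C3 and C6. Barriers from the reactant at its lowest located minimum, in electronic energy, in the gas phase, on geometries optimised at B3LYP-D3(BJ)/def2-SVP. 46.3 kcal/mol at M06-2X/def2-TZVP, 43.5 kcal/mol at ωB97M-V/def2-TZVP: this step's barrier moves by -2.8 kcal/mol between the two. In its class 253 steps are computed alike, median move -2.6 kcal/mol; the middle eight tenths reach from -2.8 kcal/mol to -2.4 kcal/mol: this step lies at the lower edge of that span. Take what M06-2X/def2-TZVP gives for the barrier of a next step computed alike, add the class's median, and the result estimates the ωB97M-V/def2-TZVP barrier within an allowance of 0.2 kcal/mol: for eight of ten or more of the counted steps the allowance was enough. By themselves this step's two barriers differ by 2.8 kcal/mol; the median puts the sum at 43.7 kcal/mol, a distance of 0.2 kcal/mol: within the allowance. The 253 steps counted include this step.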